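`CC(C)(C)O[C@@H:4]1[CH2:2][C:9](C(F)(F)F)=[N:5]1>>CC(C)(C)O/[CH:4]=[N:5]/[C:9](C(F)(F)F)=[CH2:2]`

`CCC(=O)[C@H:4]1[CH2:2][C:9](C(F)(F)F)=[N:5]1>>CCC(=O)/[CH:4]=[N:5]/[C:9](C(F)(F)F)=[CH2:2]`

Each of the two reactions drawn here, read from left to right, is a four-electron ring opening of a 1-azetine.

The two structures differ at one position, the group on C4: a tert-butoxy group, joined through its oxygen, in the tert-butoxy member, and a propanoyl group, joined through its carbonyl carbon, in the propanoyl member. The rest of the drawing is common to both. Each reactant is a four-membered ring made up of C4, C2, C9 and N5. C4 carries one hydrogen besides the group that varies, C2 is a methylene carbon, and C9 bears a trifluoromethyl group and is double-bonded to N5, which is singly bonded to C4. In both members the ring bond C2-C4 breaks. C2-C9 rises to a double bond, N5-C4 rises to a double bond, and C9-N5 drops to a single bond. The group that varies therefore sits directly on a reacting atom, the ring carbon that gives up its bond to C2. Each product is an open chain running from the methylene end C2 through C9 and N5 to C4, with two double bonds; C9 keeps the trifluoromethyl group, and C4 keeps its hydrogen and the member's own group.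

The geometries come from B3LYP-D3(BJ)/def2-SVP for both kinds of energy, the harmonic frequencies from the same level; either member's barrier starts from the reactant at its lowest located minimum; the level and the medium stay the same throughout: B3LYP-D3(BJ)/def2-SVP, in the gas phase; gaps of 1.0 kcal/mol or less are left uncalled; for the free energies every molecule counts as an ideal gas at 1 atm and 298.15 K.

In electronic energy, the tert-butoxy member has a barrier of 20.6 kcal/mol and the propanoyl member one of 31.7 kcal/mol; between the two lies a gap of 11.1 kcal/mol, the tert-butoxy member being the lower.

In free energy the calculation gives 19.9 kcal/mol for the tert-butoxy member and 29.8 kcal/mol for the propanoyl member; the gap is 9.9 kcal/mol, and the lower barrier is the tert-butoxy member's.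

The tert-butoxy member's barrier moves by -0.7 kcal/mol from electronic energy to free energy, the propanoyl member's by -1.9 kcal/mol; the propanoyl member's barrier less the tert-butoxy member's makes a gap of +11.1 kcal/mol before the change and of +9.9 kcal/mol after, a move of 1.2 kcal/mol.

For the 399 pairs counted in this class, which 336 reactions make up, the sizes of the moves have these medians: 1.6 kcal/mol for a barrier, 0.3 kcal/mol for a gap; for eight of ten gaps the move is 0.7 kcal/mol or less; counted over the 266 pairs whose gap is called in electronic energy: the same order in free energy in 251, the other order in none, too close to call in 15; this pair is among those counted.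

Turning to a further pair of the class, the gap in electronic energy carries over to free energy as it is, within 0.7 kcal/mol in eight cases of ten; against a gap's 0.3 kcal/mol, a barrier's own median move is 1.6 kcal/mol: twice as much or more; none of these numbers says how accurate the harmonic treatment is.

Worked on this pair: a move of 1.2 kcal/mol, beyond the 0.7 kcal/mol that eight of ten keep; the pair's order holds: the tert-butoxy member has the lower barrier in electronic energy and in free energy.

How often such an estimate holds was counted on some computed cases of the class; for further cases it may hold less often.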